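`O[C:6]1=[C:5]([NH2:3])C[CH2:4]1>>[H]/[N:3]=[C:5]1\C[CH:4]=[C:6]1O.[H][H]`

Of the hydrogen atoms in this aminocyclobutenol, the one leaving the amino group and the one leaving the ring methylene group next to the hydroxyl-bearing carbon, whose charge changes most on the way to the transition state?

As drawn, the reactant `O[C:6]1=[C:5]([NH2:3])C[CH2:4]1` is a four-membered carbon ring with an amino group and a hydroxyl group on the two ends of its double bond. It splits into the imine `[H]/[N:3]=[C:5]1\C[CH:4]=[C:6]1O` and dihydrogen `[H][H]`. H3-H4 forms; C4-H4 and N3-H3 break. For the dihydrogen and the imine, where the path ends, the product molecules lie side by side in one complex.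

Atom by atom, the IAO charge, at B3LYP-D3(BJ)/def2-SVP, in e at the reactant end of the path, then at the transition state, then at the product end: H4 0.13, -0.04, 0.00; C4 -0.25, -0.15, -0.19; C6 0.19, 0.20, 0.18; C5 -0.02, 0.05, 0.16; N3 -0.54, -0.44, -0.45; H3 0.24, 0.06, 0.00.

H3 is the amino hydrogen on N3, and H4 is the ring hydrogen on C4, the carbon beside the hydroxyl-bearing C6; in the calculation, on the way to the transition state H3 and H4 have become more negative by 0.18 e and 0.17 e: the two largest such shifts among the named atoms. Of the whole shift in charge on the named atoms the larger part lies before the transition state.

The Wiberg bond orders (IAO basis, at B3LYP-D3(BJ)/def2-SVP) of the bonds that change, again at the reactant end of the path, the transition state and the product end: H3-H4 0.00, 0.43, 1.00; C4-H4 0.95, 0.43, 0.00; N3-H3 0.92, 0.47, 0.00; C4-C6 1.01, 1.33, 1.67; C6-C5 1.70, 1.28, 1.03; C5-N3 1.06, 1.42, 1.90.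

A synchronicity of 1 would mean that the bonds that form or break (H3-H4, C4-H4 and N3-H3) have all gone through the same share of their change in bond order at the transition state; it is 0.94, and the bonds that only change their order are not counted in it. Reactant end of the path, transition state, product end: in that order, the sum of the Wiberg orders of the changing bonds that end at one atom: H3 (H3-H4 and N3-H3): 0.92, 0.90, 1.00, the transition state's neither the lowest nor the highest of the three by as much as 0.10; H4 (H3-H4 and C4-H4): 0.95, 0.86, 1.00, the transition state's neither the lowest nor the highest of the three by as much as 0.10.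

The reacting atoms from H4 through the ring carbons and N3 round to H3 form a ring of six atoms at the transition state, and for this loss of dihydrogen from the amino group and the ring methylene the computed result is a barrier in electronic energy above the minimum at the reactant end of the path at ωB97M-V/def2-TZVP//B3LYP-D3(BJ)/def2-SVP in the gas phase that comes to 85.7 kcal/mol.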